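Exam question: for the step `CCC/[CH:8]=[N+:1]1/CCC(=O)[N-:5]1.C[N:6]=[CH2:4]>>CCC[C@H:8]1[N:1]2CCC(=O)[N:5]2[N:6](C)[CH2:4]1`, how high is the barrier, and how far does that number differ from one level of theory to another on the same structures?

Two bonds form, C8-C4 and N5-N6. C8-N1 drops to a single bond, and C4-N6 drops to a single bond as well. C8 carries the propyl chain and is double-bonded to N1, the positively charged nitrogen of a five-membered ring. N5 stands in the same ring, carries the negative charge and is bonded to the carbonyl carbon. In the partner, N6 carries the methyl group and C4 is the methylene end of the double bond. C8 is joined to C4 and N5 to N6, so a new five-membered ring closes through C8, N1, N5, N6 and C4, and the two rings of the product share N1 and N5.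

The step drawn here, read from left to right, is a 1,3-dipolar cycloaddition of an azomethine imine to an imine. This way round is one of two ways in which these two partners could add; calculation alone does not settle which way such partners take in an experiment.

Two questions are open. How high is the barrier at the level where the geometry was found, and what shift does each other level bring? The saddle point, of exo shape, and the minima on both sides were optimised at B3LYP-D3(BJ)/def2-SVP; every other level is a single point on those geometries.

Unless something else is named, an energy here is an electronic energy at B3LYP-D3(BJ)/def2-SVP in the gas phase and a barrier is counted from the separated molecules. For this step the calculation finds a 12.5 kcal/mol barrier at B3LYP-D3(BJ)/def2-SVP in the gas phase, in electronic energy, above the separated molecules. Across the whole step there is a reaction energy of -13.7 kcal/mol at B3LYP-D3(BJ)/def2-SVP in the gas phase, in electronic energy, between the separate, relaxed molecules of the two sides.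

Now the single points, one functional after another, and within each functional one basis set after the other. The first single point brings a 14.1 kcal/mol barrier at M06-2X/6-31G(d)//B3LYP-D3(BJ)/def2-SVP in the gas phase, in electronic energy, above the separated molecules. Beside it stands a reaction energy of -17.8 kcal/mol at M06-2X/6-31G(d)//B3LYP-D3(BJ)/def2-SVP in the gas phase, in electronic energy, between the separate, relaxed molecules of the two sides. In electronic energy in the gas phase, the change from B3LYP-D3(BJ)/def2-SVP to M06-2X/6-31G(d)//B3LYP-D3(BJ)/def2-SVP raises the barrier, counted from the separated molecules, by 1.6 kcal/mol.

The other basis set with that functional brings a 19.5 kcal/mol barrier at M06-2X/def2-TZVP//B3LYP-D3(BJ)/def2-SVP in the gas phase, in electronic energy, above the separated molecules. The step as a whole has a reaction energy of -11.8 kcal/mol at M06-2X/def2-TZVP//B3LYP-D3(BJ)/def2-SVP in the gas phase, in electronic energy, between the separate, relaxed molecules of the two sides. In electronic energy in the gas phase, the change from B3LYP-D3(BJ)/def2-SVP to M06-2X/def2-TZVP//B3LYP-D3(BJ)/def2-SVP raises the barrier, counted from the separated molecules, by 7.0 kcal/mol.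

The second functional opens with a 10.5 kcal/mol barrier at PBE0-D3(BJ)/def2-SVP//B3LYP-D3(BJ)/def2-SVP in the gas phase, in electronic energy, above the separated molecules. With it comes a reaction energy of -22.4 kcal/mol at PBE0-D3(BJ)/def2-SVP//B3LYP-D3(BJ)/def2-SVP in the gas phase, in electronic energy, between the separate, relaxed molecules of the two sides. In electronic energy in the gas phase, the change from B3LYP-D3(BJ)/def2-SVP to PBE0-D3(BJ)/def2-SVP//B3LYP-D3(BJ)/def2-SVP lowers the barrier, counted from the separated molecules, by 2.0 kcal/mol.

The last single point yields a 15.2 kcal/mol barrier at PBE0-D3(BJ)/def2-TZVP//B3LYP-D3(BJ)/def2-SVP in the gas phase, in electronic energy, above the separated molecules. For the whole step it yields a reaction energy of -14.8 kcal/mol at PBE0-D3(BJ)/def2-TZVP//B3LYP-D3(BJ)/def2-SVP in the gas phase, in electronic energy, between the separate, relaxed molecules of the two sides. In electronic energy in the gas phase, the change from B3LYP-D3(BJ)/def2-SVP to PBE0-D3(BJ)/def2-TZVP//B3LYP-D3(BJ)/def2-SVP raises the barrier, counted from the separated molecules, by 2.7 kcal/mol.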